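The bonds that have to be made and broken are read from `C[C:1]1=[C:4](Cl)[C@@H:8]2CC[C@H:9]1[C:7]2=[O:3]>>C[C:1]1=[CH:9]CC[CH:8]=[C:4]1Cl.[C-:7]#[O+:3]`: C8-C7 and C9-C7 break, C8-C4 and C1-C9 each rise to a double bond, C4-C1 drops to a single bond, and C7-O3 goes from the double bond drawn in the ketone to the triple bond drawn in the small product. The step drawn here, read from left to right, is a cheletropic loss of carbon monoxide from a cyclic ketone to a diene.

The reactant, `C[C:1]1=[C:4](Cl)[C@@H:8]2CC[C@H:9]1[C:7]2=[O:3]`, is a bicyclic ketone. Its skeleton is a six-membered carbon ring with a single carbonyl carbon bridging two opposite ring positions. That bridging carbon is C7. It bears O3 as its carbonyl oxygen, and its two other neighbours are the bridgeheads C8 and C9. Each bridgehead carries one hydrogen. Two links run between C8 and C9: one passes through C4 and C1, the other through two methylene groups.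

The substituents sit on the drawn double bond C4-C1. C1 bears a methyl group and C4 bears a chlorine atom. C8 is therefore bonded to the chlorine-bearing carbon, and C9 to the methyl-bearing carbon, so the two bonds to C7 start from bridgeheads with different neighbours. C7 itself bears no group beyond its oxygen. C8 and C9 are stereocentres as drawn.

One molecule gives two. C7 departs with O3 as carbon monoxide, `[C-]#[O+]`, and the carbon ring stays behind as the diene `C[C:1]1=[CH:9]CC[CH:8]=[C:4]1Cl`. In the diene, the double bonds are C1-C9 and C8-C4, and the link between them is the single bond C4-C1. The methyl group and the chlorine atom stay on C1 and C4, which are the two inner carbons of the diene. C8 and C9 are its outer carbons, each still with its hydrogen and each bonded to one of the two methylene groups, which take no part in the bond changes. C8 and C9 are stereocentres in the ketone alone.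

Both C8-C7 and C9-C7 are lost in the same step. The path was followed from the saddle point down to both ends, and position along it is measured here by these two bonds.

A bond's progress is the share made of its change in Wiberg bond order from end to end of the path; the energies, electronic, in the gas phase, at B3LYP-D3(BJ)/def2-SVP, count from the minimum at the reactant end of the path. The step has a barrier of 35.3 kcal/mol and a reaction energy of +8.1 kcal/mol. The saddle point in numbers: C8-C7 2.09 Å (bond order 0.40) and C9-C7 2.10 Å (bond order 0.40). At the saddle point the two breaking bonds have come 56% of their way on the mean; its class, 333 steps computed alike, has a median of 58%, with eight of ten from 56% to 60%: this step lies at the lower edge of that span, within a point of its end. Halved at the median of their reaction energies, +28.4 kcal/mol, these steps show a median of 57% at the saddle points of the less uphill half and of 58% in the other half: within a point of each other: in this class the two halves do not part; this step is of the less uphill half. Over 87 classes computed alike the classes' saddle points lie at a median of 27% in the most downhill third of the classes, by their median reaction energies (-107.9 kcal/mol to -31.5 kcal/mol), of 39% in the middle third and of 51% in the third at the uphill end (-9.5 kcal/mol to +39.7 kcal/mol); this step's class, at +28.4 kcal/mol, stands in the last third; for related steps textbooks know this direction, the more downhill the earlier the saddle point, as the Hammond postulate. On a next step of this step's class allow for 2 points to either side of the class's median: eight of ten or more of its steps lie within that.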